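`F[C:3]([CH:5]=[C:2]=[O:9])=[O:4].CO[C:10]#[CH:1]>>CO[c:10]1[o:4][c:3](F)[cH:5][c:2](=[O:9])[cH:1]1`

`F[C:3]([CH:5]=[C:2]=[O:9])=[O:4].C[C:10]#[CH:1]>>C[c:10]1[o:4][c:3](F)[cH:5][c:2](=[O:9])[cH:1]1`

Read from left to right, both reactions drawn here are of one class: each is a [4+2] cycloaddition of an alpha-oxoketene with an alkyne to a 4H-pyran-4-one.

The single change between the two structures is the group on C10 of the alkyne: the methoxy member has a methoxy group there, attached through its oxygen, and the methyl member has a methyl group. The alkyne is methoxyacetylene in the methoxy member and propyne in the methyl member; in each, C1 at the other end of the triple bond carries hydrogen. The partner is the same in both: an alpha-oxoketene whose ketene unit runs O9, C2, C5, with C5 bonded to C3, and C3 carrying fluorine and the carbonyl oxygen O4. Two bonds form, O4-C10 and C2-C1, and none breaks. As drawn, C3-C5 rises to a double bond, O4-C3 drops to a single bond, C5-C2 drops to a single bond, and C10-C1 passes from triple to double. The changed group stands on a reacting atom: C10 is the atom that receives the new bond to O4. Each product holds a six-membered ring with one oxygen in it. Around the ring the atoms run O4, C3, C5, C2, C1, C10, with fluorine on C3, the carbonyl oxygen O9 on C2 and the varied group on C10.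

At 1.0 kcal/mol or less a gap counts as too close to call; all barriers here are electronic energies in the gas phase; both levels are asked on one set of geometries, optimised at B3LYP-D3(BJ)/def2-SVP; both members' barriers are counted from the separated molecules.

At M06-2X/def2-TZVP one finds a barrier of 7.5 kcal/mol for the methoxy member and of 20.4 kcal/mol for the methyl member: the two lie 12.9 kcal/mol apart, and the methoxy member has the lower barrier.

The methoxy member's barrier stands at 7.5 kcal/mol and the methyl member's at 19.9 kcal/mol at ωB97M-V/def2-TZVP; between the two lies a gap of 12.4 kcal/mol, the methoxy member being the lower.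

Between M06-2X/def2-TZVP and ωB97M-V/def2-TZVP the two barriers move by 0.0 kcal/mol (the methoxy member) and -0.5 kcal/mol (the methyl member); taken as the methyl member's barrier less the methoxy member's, the gap is +12.9 kcal/mol at M06-2X/def2-TZVP and +12.4 kcal/mol at ωB97M-V/def2-TZVP, a move of 0.5 kcal/mol.

For the 333 pairs counted in this class, which 229 reactions make up, the sizes of the moves have these medians: 0.9 kcal/mol for a barrier, 0.3 kcal/mol for a gap; for eight of ten gaps the move is 0.5 kcal/mol or less; 231 of the pairs have a gap that is called at M06-2X/def2-TZVP: at ωB97M-V/def2-TZVP the order is kept in 212 of these, turned round in none and too close to call in 19; this pair is among those counted.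

Where a further pair of the class comes in, the gap at ωB97M-V/def2-TZVP is estimated as the gap at M06-2X/def2-TZVP, plus or minus 0.5 kcal/mol in eight cases of ten; a single barrier is another matter: its median move, 0.9 kcal/mol, is at least twice the gap's, 0.3 kcal/mol; none of these numbers says how accurate either level is.

This pair's own move of the gap, 0.5 kcal/mol, lies within the 0.5 kcal/mol of eight in ten; the methoxy member has the lower barrier at M06-2X/def2-TZVP and at ωB97M-V/def2-TZVP alike: the order holds.

How often such an estimate holds was counted on some computed cases of the class; for further cases it may hold less often.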